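Notes to self on one pair. Read the drawings before anything else. The hydrogen member is `C#[C:6][O:4][CH2:1][O:5]C` and the amino member is `C#[C:6][O:4][CH:1](N)[O:5]C`. In both, C1 sits between two oxygens: O4, which carries the ethynyl carbon C6, and O5, which carries a methyl group. The one thing that changes is the group on C1, a hydrogen in one member and an amino group in the other. C1 is itself a reacting atom, so the change sits directly on the reacting ring and not beside it.

What has to happen, from the drawn reaction `C#[C:6][O:4][CH2:1][O:5]C>>[O:4]=[CH2:1].C#[C:6][O:5]C`: O5-C6 forms, O4-C6 breaks, C1-O5 breaks, and C1-O4 rises to a double bond. The four reacting atoms C1, O4, C6 and O5 make a ring of four at the saddle point. The products are methoxyethyne `C#COC` in both cases, plus `C=O` or `NC=O`.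

What would one expect from the structures alone? The forecaster reasoned that C1 would turn cationic as its bond to O5 stretches. It thought a hydrogen on C1 would do nothing for that charge, while the lone pair of an amino group should donate into C1 exactly where the charge builds. The forecaster argued that the same lone pair would weaken the bond from C1 to O5 in the reactant. It also expected the nitrogen-conjugated carbonyl product to be the better sink, and it thought the saddle point would inherit some of that. The forecaster concluded that the amino member should react over the lower barrier by a clear margin.

Conventions for the energies: barriers are counted from the reactant as the data set optimised it on its own; unless something else is named they are given in electronic energy, in the gas phase, at B3LYP-D3/TZVP. The energies are the RGD1 data set's own, at B3LYP-D3/TZVP; the set assigned each saddle point to its reaction with a trained classifier and reports no path followed from any of them at a DFT level; bond orders and charges are ours, at B3LYP-D3(BJ)/def2-SVP on the data set's geometries.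

On which member: the blind forecast that the amino member would have the lower barrier holds: the barrier in electronic energy at B3LYP-D3/TZVP in the gas phase (above the reactant as the data set optimised it on its own) for the amino member, 57.5 kcal/mol, is lower than that for the hydrogen member, 67.6 kcal/mol. As the calculation gives the difference, the barrier in electronic energy at B3LYP-D3/TZVP in the gas phase (above the reactant as the data set optimised it on its own) of the amino member lies 10.1 kcal/mol below that of the hydrogen member. On the size of the gap: the blind forecast of 9.0 kcal/mol for the gap by which the amino member would lie below the other, both barriers taken in electronic energy at B3LYP-D3/TZVP in the gas phase (above the reactant as the data set optimised it on its own), came out 1.1 kcal/mol too small, which counts as a hit.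

Now the two saddle points side by side. For the wording, by bond order is meant the Wiberg bond order in the IAO basis, by charge the IAO charge, at B3LYP-D3(BJ)/def2-SVP on the data set's geometries. The changed group stands on C1. The bond to ask about at once is C1-O5, and the calculation finds that the share of its change in bond order that C1-O5 has made at the transition state of the amino member, 50%, is larger than that at the transition state of the hydrogen member, 36%. Next the two bonds at the migrating carbon: the share of its change in bond order that O5-C6 has made at the transition state of the hydrogen member, 68%, is larger than that at the transition state of the amino member, 58%. For the bond that C6 gives up, the share of its change in bond order that O4-C6 has made at the transition state of the hydrogen member, 52%, is larger than that at the transition state of the amino member, 30%. Within the amino member the calculation adds that at the transition state of the amino member, C1-O5 is further along than O4-C6, and at the transition state of the amino member, O5-C6 is further along than O4-C6. On position, the transition state is central in both members.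

Charges on the ring atoms come next, beginning at the substituted carbon: the charge on C1 at the transition state of the amino member, 0.36 e, is more positive than that at the transition state of the hydrogen member, 0.16 e. On the methoxy oxygen, the charge on O5 at the transition state of the hydrogen member, -0.19 e, is more positive than that at the transition state of the amino member, -0.30 e. On the other oxygen, the charge on O4 at the transition state of the amino member, -0.37 e, is more positive than that at the transition state of the hydrogen member, -0.45 e. At the migrating carbon, the charge on C6 at the transition state of the hydrogen member, 0.17 e, and that at the transition state of the amino member, 0.18 e, are about the same.

For the two sides of the step, the calculation gives that the reaction energy in electronic energy at B3LYP-D3/TZVP in the gas phase (between the molecules of the two sides, each as the data set optimised it on its own) for the amino member, -3.8 kcal/mol, is lower than that for the hydrogen member, 12.8 kcal/mol.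

Which share of bond change goes with the barrier in this pair?

In this pair the lower barrier in electronic energy at B3LYP-D3/TZVP in the gas phase goes with the larger share of its change in bond order that C1-O5 has made at the transition state.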